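A: The bonds to make and break can be read from the drawing `CO/C=C/[CH:1]=[CH:7]\[CH:5]=[C:9](\C(=O)OC)[CH3:2]>>CO/C=C/[CH2:1]/[CH:7]=[CH:5]\[C:9](C(=O)OC)=[CH2:2]`: H2-C1 forms and H2-C2 breaks.

B: Where does H2 sit in the reactant, and what else is different in the drawing?

A: H2 is on C2, a methyl carbon attached to C9. The chain C2, C9, C5, C7, C1 holds five carbons. The ester group stands on C9, and C1 carries the vinyl arm with the methoxy group. C2-C9 rises to a double bond and C5-C7 rises to a double bond. C9-C5 drops to a single bond and C7-C1 drops to a single bond.

A: The step drawn here, read from left to right, is a [1,5]-sigmatropic hydrogen shift.

B: Then what is open? How high is the saddle point above the reactant? Does that height change with the kind of energy we quote? And where does the product lie?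

A: We need a convention for the height: energies are given in electronic energy at ωB97M-V/def2-TZVP//B3LYP-D3(BJ)/def2-SVP in the gas phase, unless something else is named, and a barrier is counted from the reactant at its lowest located minimum. On that footing the calculation finds a barrier in electronic energy above the reactant at its lowest located minimum at ωB97M-V/def2-TZVP//B3LYP-D3(BJ)/def2-SVP in the gas phase that comes to 45.2 kcal/mol.

B: That is the bare electronic energy. What comes of the zero-point energy?

A: The saddle point then stands at a barrier in electronic energy with zero-point energy above the reactant at its lowest located minimum at ωB97M-V/def2-TZVP//B3LYP-D3(BJ)/def2-SVP in the gas phase that comes to 42.0 kcal/mol.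

B: And the enthalpy?

A: Here we have a barrier in enthalpy above the reactant at its lowest located minimum at ωB97M-V/def2-TZVP//B3LYP-D3(BJ)/def2-SVP in the gas phase that comes to 41.3 kcal/mol.

B: Before we go on, what is the free energy of activation?

A: It is the height between the reactant and the saddle point that enters the exponent of the rate constant at a given temperature. The harmonic treatment gives a barrier in free energy (harmonic, 1 atm) above the reactant at its lowest located minimum at ωB97M-V/def2-TZVP//B3LYP-D3(BJ)/def2-SVP in the gas phase that comes to 43.1 kcal/mol.

B: What about the low modes?

A: Grimme's treatment of them leaves us with a barrier in free energy (low modes after Grimme, 1 atm) above the reactant at its lowest located minimum at ωB97M-V/def2-TZVP//B3LYP-D3(BJ)/def2-SVP in the gas phase that comes to 43.0 kcal/mol.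

B: And if we change the standard state?

A: For the harmonic treatment we get a barrier in free energy (harmonic, 1 M) above the reactant at its lowest located minimum at ωB97M-V/def2-TZVP//B3LYP-D3(BJ)/def2-SVP in the gas phase that comes to 43.1 kcal/mol. With Grimme's low modes the calculation arrives at a barrier in free energy (low modes after Grimme, 1 M) above the reactant at its lowest located minimum at ωB97M-V/def2-TZVP//B3LYP-D3(BJ)/def2-SVP in the gas phase that comes to 43.0 kcal/mol.

B: Where does the step lead?

A: The step has a reaction energy in electronic energy between the minima at the two ends of the path at ωB97M-V/def2-TZVP//B3LYP-D3(BJ)/def2-SVP in the gas phase that comes to 4.6 kcal/mol. It also has a reaction energy in electronic energy between the minima at the two ends of the path at B3LYP-D3(BJ)/def2-SVP in the gas phase that comes to 7.9 kcal/mol.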